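The bonds at stake in `CCC(C)(C)[S@H+:1][Si-:8](C)C>>CCC(C)(C)[S:1][SiH:8](C)C` are S1-H1, which breaks, and Si8-H1, which forms. As drawn, from left to right, this step is a shift of a hydrogen from sulfur to silicon in the Lewis adduct of a silylene with a single thiol molecule, the second half of the insertion into the S-H bond, computed in the gas phase. In the reactant, S1 bears H1 and a positive formal charge, and Si8 bears two methyl groups and a negative formal charge. In the product, both formal charges are gone and the former H1 is bound to Si8.

What has to be known about this step? How high does its saddle point stand, which kind of energy is being quoted, and from which minimum is the climb counted? Before any number can mean anything, the terms must be fixed: energies are given in electronic energy at ωB97M-V/def2-TZVP//B3LYP-D3(BJ)/def2-SVP in the gas phase and a barrier is counted from the reactant at its lowest located minimum, unless something else is named. On that count, the step has a barrier of 16.2 kcal/mol above the reactant at its lowest located minimum, in electronic energy at ωB97M-V/def2-TZVP//B3LYP-D3(BJ)/def2-SVP in the gas phase.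

A sceptic asks next what happens to that figure once the bare electronic energy is left behind. With zero-point energy, the calculation arrives at a barrier of 14.1 kcal/mol above the reactant at its lowest located minimum, in electronic energy with zero-point energy at ωB97M-V/def2-TZVP//B3LYP-D3(BJ)/def2-SVP in the gas phase. Enthalpy gives a barrier of 13.9 kcal/mol above the reactant at its lowest located minimum, in enthalpy at ωB97M-V/def2-TZVP//B3LYP-D3(BJ)/def2-SVP in the gas phase.

What enters a rate constant is the work needed to bring the reactant to the transition state at a given temperature and pressure. For this saddle point, the computed value is a barrier of 14.2 kcal/mol above the reactant at its lowest located minimum, in free energy (harmonic, 1 atm) at ωB97M-V/def2-TZVP//B3LYP-D3(BJ)/def2-SVP in the gas phase. Does the treatment of the low modes touch that value? Here the answer comes as a barrier of 14.2 kcal/mol above the reactant at its lowest located minimum, in free energy (low modes after Grimme, 1 atm) at ωB97M-V/def2-TZVP//B3LYP-D3(BJ)/def2-SVP in the gas phase. And what of the standard state? The harmonic treatment yields a barrier of 14.2 kcal/mol above the reactant at its lowest located minimum, in free energy (harmonic, 1 M) at ωB97M-V/def2-TZVP//B3LYP-D3(BJ)/def2-SVP in the gas phase. The other treatment yields a barrier of 14.2 kcal/mol above the reactant at its lowest located minimum, in free energy (low modes after Grimme, 1 M) at ωB97M-V/def2-TZVP//B3LYP-D3(BJ)/def2-SVP in the gas phase.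

One question remains: where does the count begin? The reactant as drawn is a single molecule, so the count needs no second partner. The minimum at the reactant end of the path is a starting point of its own, and from it the step has a barrier of 16.1 kcal/mol above the minimum at the reactant end of the path, in electronic energy at ωB97M-V/def2-TZVP//B3LYP-D3(BJ)/def2-SVP in the gas phase.

Where does the step lead? The path has a reaction energy that comes to -52.9 kcal/mol between the minima at the two ends of the path, in electronic energy at ωB97M-V/def2-TZVP//B3LYP-D3(BJ)/def2-SVP in the gas phase. The step shows a reaction energy that comes to -50.5 kcal/mol between the minima at the two ends of the path, in electronic energy at B3LYP-D3(BJ)/def2-SVP in the gas phase.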